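Which bonds have to be made and broken when carbon monoxide joins this carbamic acid, and how high is the barrier of that step?

In `[C-:5]#[O+:4].C[N:6](O)[C:2](=O)O>>C[N:6](O)[C:5](=[O:4])[C:2](=O)O`, the bonds to make are C5-C2 and N6-C5, and the bond to break is N6-C2. The steps of one class all share one pattern of changing bonds between the same elements; in this step a carbon-carbon bond forms, a carbon-nitrogen bond forms, a carbon-nitrogen bond breaks and a carbon-oxygen triple bond becomes a double bond; the members are steps that start from two molecules, taken from a public data set and computed anew. In the steps of one class the same bonds change and the same ones share an atom; the members have at most 10 non-hydrogen atoms.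

Let us take the two molecules in turn. The first is carbon monoxide, drawn with a formal negative charge on C5 and a formal positive charge on O4. The second is a carbamic acid: C2 bears a carbonyl oxygen, a hydroxy group and N6, while N6 bears a methyl group and a hydroxy group beside its bond to C2. Both new bonds end at C5, one coming from C2 and one from N6, and the bond they replace is the one that joined N6 directly to C2. At the saddle point, three of the four labelled atoms form a ring and the fourth lies outside it. The product holds two carbonyl carbons bonded to each other: C5 bears O4, N6 and C2, and C2 now bears C5 in place of N6.

Counted from the separated molecules: electronic energies, gas phase, geometries from B3LYP-D3(BJ)/def2-SVP throughout. This step's barrier reads 54.5 kcal/mol at B3LYP/def2-SVP and 51.3 kcal/mol at B3LYP-D3(BJ)/def2-SVP, a move by -3.2 kcal/mol. The class's own record, 68 steps computed alike: a median move of -3.4 kcal/mol, eight of ten from -4.0 kcal/mol to -2.9 kcal/mol: this step lies inside that span. A next step of this class computed alike: its barrier at B3LYP/def2-SVP plus the class's median, give or take 0.6 kcal/mol, is what to expect at B3LYP-D3(BJ)/def2-SVP: it held in eight of ten or more of these steps. Left as it stands, this step's 54.5 kcal/mol at B3LYP/def2-SVP lies 3.2 kcal/mol from its barrier at B3LYP-D3(BJ)/def2-SVP; the class's median added gives a sum of 51.1 kcal/mol, 0.2 kcal/mol away: within the allowance. The 68 steps counted include this step.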